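A: Start with the drawing. The first member is `C[Si](C)(C)C[C:2](=O)[O:5]/[CH:6]=[CH:4]\[CH:9]=[N:8]\C>>C[Si](C)(C)C[C:2](=O)[N:8](C)/[CH:9]=[CH:4]\[CH:6]=[O:5]`, and the second starts from `C/[N:8]=[CH:9]/[CH:4]=[CH:6]\[O:5][C:2](=O)COC(C)=O`. In both, C2 carries a carbonyl oxygen and O5. Its third group is the one that varies: (trimethylsilyl)methyl in one member, acetoxymethyl in the other.

B: Which bonds must change, and where does the varied group stand relative to them?

A: N8-C2 forms and O5-C2 breaks. The varied group sits on C2, the atom that gains the one bond and loses the other. In the same step, C6-O5 and C4-C9 rise to double bonds, and N8-C9 and C4-C6 drop to single bonds. The ester on the left of the arrow becomes an amide, and C6 ends as an aldehyde carbon.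

B: What would one expect from the structures alone?

A: The forecaster reasoned that the ester oxygen in the acetoxymethyl group would pull density away from C2. It expected this to make C2 more electrophilic toward N8 and to stabilise negative charge on the carbonyl oxygen. The forecaster thought that silicon in the other member would enrich C2 in electron density. It expected that group to offer nothing for the developing charge. The forecaster judged that this polar effect would carry the comparison. It expected the effect to arrive with some attenuation. It concluded that the acetoxymethyl member would have the lower barrier. What follows is electronic energy at ωB97M-V/def2-TZVP on geometries from B3LYP-D3(BJ)/def2-SVP in the gas phase wherever nothing else is named, with each barrier counted from the reactant at its lowest located minimum. On the order of the two members, the blind forecast that the acetoxymethyl member would have the lower barrier holds: the barrier in electronic energy above the reactant at its lowest located minimum at ωB97M-V/def2-TZVP//B3LYP-D3(BJ)/def2-SVP in the gas phase for the acetoxymethyl member, 14.1 kcal/mol, is lower than that for the (trimethylsilyl)methyl member, 16.7 kcal/mol. The blind forecast of 2.5 kcal/mol for the gap by which the acetoxymethyl member would lie below the other, both barriers taken in electronic energy above the reactant at its lowest located minimum at ωB97M-V/def2-TZVP//B3LYP-D3(BJ)/def2-SVP in the gas phase, came out 0.1 kcal/mol too small, which counts as a hit.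

B: And the difference from one member to the other?

A: In the calculation, the barrier in electronic energy above the reactant at its lowest located minimum at ωB97M-V/def2-TZVP//B3LYP-D3(BJ)/def2-SVP in the gas phase of the acetoxymethyl member lies 2.6 kcal/mol below that of the (trimethylsilyl)methyl member.

B: Now the transition states. What do N8-C2, then O5-C2, look like in each member?

A: Bond orders are Wiberg bond orders in the IAO basis, at B3LYP-D3(BJ)/def2-SVP. The two members are about the same in the mean share of their change in bond order that the two forming and breaking bonds have made, the share of its change in bond order that N8-C2 has made and the share of its change in bond order that O5-C2 has made, all at the transition state. As for the position on the path, the transition state is early in both members.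

B: How evenly do the bonds change?

A: The (trimethylsilyl)methyl member has a synchronicity of 0.85 at the transition state of the (trimethylsilyl)methyl member, and the acetoxymethyl member has a synchronicity of 0.80 at the transition state of the acetoxymethyl member.

B: Where does the step end?

A: At the end of the path, the reaction energy in electronic energy between the separate, relaxed molecules of the two sides at ωB97M-V/def2-TZVP//B3LYP-D3(BJ)/def2-SVP in the gas phase for the acetoxymethyl member, -5.4 kcal/mol, is lower than that for the (trimethylsilyl)methyl member, -3.3 kcal/mol.

B: And what do the barriers look like at the level used for the geometries?

A: The barrier in electronic energy above the reactant at its lowest located minimum at B3LYP-D3(BJ)/def2-SVP in the gas phase for the acetoxymethyl member, 10.6 kcal/mol, is lower than that for the (trimethylsilyl)methyl member, 13.7 kcal/mol.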